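Two groups sit on the reacting atoms of `CO[C@H:9]1[C:2](=O)[CH:6]=[C:8]1[N+](=O)[O-]>>CO/[CH:9]=[C:8](\[N+](=O)[O-])[CH:6]=[C:2]=O`: a methoxy group on C9 and a nitro group on C8. C9 also carries one hydrogen and is the one stereocentre of the reactant as drawn. Its neighbour C2 is the ketone carbon, and C6 bears one hydrogen and is joined to C8 by a double bond. Read round the ring, C2 is bonded to C6, C6 to C8, C8 to C9 and C9 back to C2, so the reactant is a four-membered ring ketone, a cyclobutenone. The nitro group stands on an alkene carbon, the methoxy group stands on the saturated ring carbon, and these two carbons are bonded to each other. The product `CO/[CH:9]=[C:8](/[CH:6]=[C:2]=O)[N+](=O)[O-]` has no ring. No atom enters or leaves, so the two structures are isomers and the step is a ring opening. Set against the reactant, the product shows which bonds change. C2-C9, the single bond between the ketone carbon and the carbon bearing the methoxy group, breaks. C2-C6 rises to a double bond, so C2 carries two double bonds, one to oxygen and one to C6, and this is the ketene unit of the product. C8-C9 rises to a double bond, and C6-C8 drops to a single bond. The methoxy group stays on C9, the nitro group stays on C8, and C6 and C9 each keep their hydrogen. C9 is no longer a stereocentre, and the product as drawn has the methoxy group and the nitro group on the same side of the C8-C9 double bond. How high is the saddle point between these two structures? Each number in a solvent rests on single points at the gas-phase geometries, in electronic energy at B3LYP-D3(BJ)/def2-SVP, and is set against the gas phase; the barrier is counted from the minimum at the reactant end of the path; up to 0.5 kcal/mol counts as about the same. For the opening at C2-C9, the calculation finds a barrier of 16.1 kcal/mol in the gas phase. For acetonitrile, the conductor-like model raises the barrier by 1.3 kcal/mol; SMD raises it by 1.8 kcal/mol. For toluene, the conductor-like model raises the barrier by 0.8 kcal/mol; SMD raises it by 1.1 kcal/mol. Between the two solvents in the conductor-like model the barrier differs by 0.5 kcal/mol, which counts as about the same. The charges are IAO charges. The labelled atoms are the ring carbons C2, C6, C8 and C9 of the reactant as drawn, and at them C2-C9 breaks, C2-C6 and C8-C9 rise to double bonds, and C6-C8 drops to a single bond. The labelled atoms bear about as much charge, whatever its sign, at the transition state as at the reactant end of the path. Of every 100 steps computed alike whose labelled atoms bear about as much charge, signs aside, at the transition state, acetonitrile in the conductor-like model lowers the barrier in 51, leaves it about the same in 33 and raises it in 16: this step is one of the 16 with the higher barrier; in SMD acetonitrile raises this step's barrier.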